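What happens to the trimethylsilyl group in this molecule, and how high is the barrier?

Let us read the drawing slowly: `C[Si:9](C)(C)[C@@H:5]1[CH:7]=[CH:3][CH:2]=[C:1]1c1ccoc1>>C[Si:9](C)(C)[C@H:7]1[CH:5]=[C:1](c2ccoc2)[CH:2]=[CH:3]1`. On the left, the trimethylsilyl group sits on C5, a ring carbon that also carries one hydrogen. The ring holds five carbons, and C5 has C1 and C7 as its ring neighbours. C1 bears the furyl group, and C7 bears only a hydrogen. The ring double bonds on the left are C7-C3 and C2-C1. On the right, the silyl group sits on C7, and C5 bears only a hydrogen. The furyl group stays on C1 on both sides, and the three methyl groups stay on silicon. Si9-C7 forms and Si9-C5 breaks. C5-C1 and C3-C2 rise to double bonds, while C7-C3 and C2-C1 drop to single bonds. As drawn, from left to right, this step is a [1,5]-sigmatropic shift of a silyl group around a cyclopentadiene ring.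

What would one expect from these structures? The forecaster reasoned that silicon forms long, polarizable bonds to carbon. It reasoned that silicon could bridge two carbons in a pentacoordinate-like arrangement. Silicon should then sit partially bonded to both C5 and C7 at the transition state. That arrangement was expected to keep the barrier down. The furyl group should stay conjugated with the ring on both sides and should exert little effect on the barrier. Reactant and product were expected to be of nearly equal energy, so the transition state should sit roughly midway. The forecaster assumed a concerted migration. Breaking at C5 and forming at C7 should run in concert, with no intermediate and no hidden second stage.

Now for the calculation, with a word on conventions: energies are given in electronic energy at B3LYP-D3(BJ)/def2-SVP in the gas phase, unless something else is named, and a barrier is counted from the minimum at the reactant end of the path. By bond order is meant the Wiberg bond order in the IAO basis, by charge the IAO charge.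

Look at silicon and its two ring carbons, Si9 with C5 and C7. 24% into the stretch of the path in which the bonds change, the electronic energy at B3LYP-D3(BJ)/def2-SVP in the gas phase stands at 11.5 kcal/mol above the minimum at the reactant end of the path; Si9-C7 is 2.40 Å long (bond order 0.17), Si9-C5 is 2.05 Å long (0.60).

Where does the transition state lie? The transition state lies at 43% of the stretch of the path in which the bonds change. On its place along the path, the blind forecast that the transition state would be central holds: judged by how far the bond changes have come, the transition state is central. The calculation puts the climb to that transition state at a barrier of 15.2 kcal/mol in electronic energy above the minimum at the reactant end of the path at B3LYP-D3(BJ)/def2-SVP in the gas phase. Beside it stands a barrier of 13.8 kcal/mol in electronic energy above the minimum at the reactant end of the path at ωB97M-V/def2-TZVP//B3LYP-D3(BJ)/def2-SVP in the gas phase. For the height of the climb, the blind forecast of 14.0 kcal/mol for the barrier in electronic energy above the minimum at the reactant end of the path at B3LYP-D3(BJ)/def2-SVP in the gas phase lies 1.2 kcal/mol under the calculated value and counts as a hit.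

Do the two silicon bonds change together or one after the other? The blind forecast that the two bonds would change together along the path holds: along the path Si9-C5 and Si9-C7 change together. In numbers, Si9-C5 is half changed at 42% of the stretch of the path in which the bonds change, and Si9-C7 is half changed at 43% of that stretch. As for the profile of the energy, the blind forecast that the path would run in one stage holds: the path has a single stage.

Then look again at Si9-C5 and Si9-C7. 74% into the stretch of the path in which the bonds change, the electronic energy at B3LYP-D3(BJ)/def2-SVP in the gas phase stands at 9.1 kcal/mol above the minimum at the reactant end of the path; Si9-C7 is 2.00 Å long (bond order 0.67), Si9-C5 is 2.51 Å long (0.10). At 74% of that stretch the path is not yet at its end: the energy there lies 8.0 kcal/mol above the minimum at the product end of the path. The step has a reaction energy of 1.1 kcal/mol in electronic energy between the minima at the two ends of the path at B3LYP-D3(BJ)/def2-SVP in the gas phase.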